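The reactant end of the path holds two separate molecules, the nitrile imine `C[N-:4][N+:2]#[C:7]C(F)(F)F` and the alkene `C[C:1](C1CC1)=[CH2:5]`. In the nitrile imine, N4 bears a methyl group and the formal negative charge; N2 bears the formal positive charge and is joined by a triple bond to C7, and C7 carries the trifluoromethyl group. In the alkene, a double bond joins the methylene end C5 to C1, and C1 carries a methyl group and a cyclopropyl ring. The step as a whole is drawn as `C[N-:4][N+:2]#[C:7]C(F)(F)F.C[C:1](C1CC1)=[CH2:5]>>C[N:4]1[N:2]=[C:7](C(F)(F)F)[CH2:5][C@:1]1(C)C1CC1`. As drawn, from left to right, this step is a 1,3-dipolar cycloaddition of a nitrile imine to an alkene.

Two bonds form, C7-C5 and N4-C1, and with them a ring of five atoms closes: N4, N2, C7, C5 and C1. C5-C1 drops to a single bond. C7-N2, drawn triple in the nitrile imine, is drawn double in the ring. C1 keeps its methyl group and its cyclopropyl ring, and C7 keeps the trifluoromethyl group, so each of these substituents ends up on the ring. Several questions stand open at this point: the place of the transition state, its height, and the sequence in which the bonds change.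

Where on the path does the transition state lie? The transition state is reached at 22% of the stretch of the path in which the bonds change. Its height calls for a convention on energies: unless something else is named, an energy here is an electronic energy at B3LYP-D3(BJ)/def2-SVP in the gas phase and a barrier is counted from the complex of the two partners. How high does the transition state stand? In the calculation the climb comes out as a 7.3 kcal/mol barrier above the complex of the two partners, in electronic energy at B3LYP-D3(BJ)/def2-SVP in the gas phase. Beside it stands a 10.1 kcal/mol barrier above the complex of the two partners, in electronic energy at ωB97M-V/def2-TZVP//B3LYP-D3(BJ)/def2-SVP in the gas phase.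

The bonds come next, and the bond orders are of Wiberg's kind, in the IAO basis. How far have the two forming bonds come at the transition state, taken as a pair? At the transition state the two forming bonds stand, on average, at 18% of their change in bond order; under 40% counts as early and over 60% as late, so it is early; the per cent of the stretch measures something else, the place on the way. Do the two new bonds change together or one after the other? Along the path C7-C5 changes before N4-C1. Put in figures, C7-C5 reaches half of its change at 36% of the stretch of the path in which the bonds change, while N4-C1 reaches half of its change at 59% of that stretch. The path runs in one stage.

The atoms to watch along the stretch are C7 with C5 and N4 with C1. At 50% of the stretch of the path in which the bonds change, the electronic energy at B3LYP-D3(BJ)/def2-SVP in the gas phase is 5.9 kcal/mol below the complex of the two partners, with C7-C5 at 1.76 Å (bond order 0.78), N4-C1 at 2.43 Å (0.38). Attention stays on N4-C1, the bond that closes the ring as drawn. At 100% of that stretch the energy is -47.1 kcal/mol, with C7-C5 at 1.51 Å (bond order 0.99), N4-C1 at 1.67 Å (0.84).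

From the point at 100% of that stretch the energy has 16.7 kcal/mol yet to fall to the minimum at the product end of the path. The calculation gives a reaction energy that comes to -63.8 kcal/mol between the minima at the two ends of the path, in electronic energy at B3LYP-D3(BJ)/def2-SVP in the gas phase.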